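Which bonds have to be made and broken on the way through `c1coc([C:7](/[CH:6]=[CH:8]/CCC[CH:1]=[CH2:9])=[CH2:5])c1>>c1coc([C:7]2=[CH:6][C@@H:8]3CCC[C@@H:1]3[CH2:9][CH2:5]2)c1`, and what barrier does this step have?

As drawn, from left to right, this step is an intramolecular Diels-Alder reaction.

Two bonds have to be made, C8-C1 and C5-C9, and the drawn structures show no bond broken outright: the other changes are changes of bond order. To place them, read the reactant along its chain. C5 is a terminal methylene carbon, doubly bonded to C7. C7 bears no hydrogen: it carries the furan ring, joined through the ring carbon next to the oxygen, and it is singly bonded to C6. C6 bears one hydrogen and is doubly bonded to C8. C5, C7, C6 and C8 are therefore a diene of four carbons, with the furan ring on the inner carbon C7. C8 bears one hydrogen and a chain of three methylene groups, and that chain ends at C1. C1 bears one hydrogen and is doubly bonded to C9, a terminal methylene carbon. The diene and the alkene thus belong to one molecule, and the chain links C8 to C1.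

Each end of the diene meets one alkene carbon: C8 bonds to C1, and C5 bonds to C9. In the same step C7-C5, C8-C6 and C1-C9 each drop to a single bond, and C6-C7 rises to a double bond.

The product has two new rings that share the new bond C8-C1: a ring of six carbons, C5, C7, C6, C8, C1 and C9, and a ring of five carbons, C8, C1 and the three methylene carbons of the chain. C7 keeps the furan ring, and C8 and C1 are now stereocentres, each bearing one hydrogen.

Geometries from B3LYP-D3(BJ)/def2-SVP; on them electronic energies in the gas phase, barriers from the reactant at its lowest located minimum.

This step's barrier reads 24.7 kcal/mol at B3LYP/def2-SVP and 18.8 kcal/mol at B3LYP-D3(BJ)/def2-SVP, a move by -5.9 kcal/mol.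

Over 329 steps of the class, computed alike, that change has a median of -7.3 kcal/mol; its middle eight tenths run from -9.0 kcal/mol to -4.6 kcal/mol: this step lies inside that span.

A next step of this class computed alike: its barrier at B3LYP/def2-SVP plus the class's median, give or take 2.7 kcal/mol, is what to expect at B3LYP-D3(BJ)/def2-SVP: it held in eight of ten or more of these steps.

For this step the sum is 17.4 kcal/mol and the barrier at B3LYP-D3(BJ)/def2-SVP 18.8 kcal/mol: 1.4 kcal/mol apart, within the allowance.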